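I start with what the forecaster could see: two drawn molecules, the list of bonds that change, and the question. It saw no energy, no length, no charge. I want to follow its path and then walk through the calculation.

The structures come before anything else. The reaction is `C/[CH:2]=[CH:8]\N.C#[C:4][C:1](C)=O>>C#[C:4][CH:2](C)[CH:8](N)[C:1](C)=O`. To fix names, partner A is `C#[C:4][C:1](C)=O`, which bears C1 and C4, and partner B is `C/[CH:2]=[CH:8]\N`, which bears C2 and C8. Reading the drawing, C1-C8 forms and C4-C2 forms. C1-C4 breaks. The four reacting atoms close a ring of four atoms at the transition state. That is all the drawing tells me.

Now the forecast. The forecaster pictured the double bond of the enamine inserting into a carbon-carbon single bond. It reasoned that such an insertion should be very costly, because a strong single bond would have to be largely given up in a four-membered arrangement before the two new bonds pay it back. The forecaster thought that the amino group and the carbonyl group would soften this only somewhat. The forecaster argued that the alkynyl carbon should be a fair leaving partner for the acyl group. It expected C1-C4 to be stretched well past its normal length yet still unsevered. It expected the C4-C2 contact to be still long. The forecaster judged that breaking and making would both be roughly midway, so that the transition state should sit centrally.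

I turn to the geometry of the saddle point. I ask about the breaking bond. The optimised structure starts from a C1-C4 distance of 1.46 Å at the reactant end of the path. At the saddle point I find a C1-C4 distance of 1.63 Å at the transition state. On this bond, the forecast of 2.05 Å for C1-C4 is 0.42 Å longer than the calculated value. Next I look at the bond to the alkynyl carbon. The computed structure shows a C4-C2 distance of 1.97 Å. The forecast of 2.20 Å for C4-C2 is 0.23 Å longer than the calculated value. The remaining new bond has a C1-C8 distance of 1.72 Å.

How far have the bonds come? I need a convention here: by bond order is meant the Wiberg bond order in the IAO basis, by charge the IAO charge. Then I go bond by bond. C1-C8 has covered 72% of the way to its product bond order at the transition state. C4-C2 has covered 37% of the way to its product bond order. C1-C4 has covered 29% of the way to its product bond order. Over all of them, the three forming and breaking bonds have made 46% of their change in bond order on average. As to where the saddle point lies, the blind forecast that the transition state would be central holds: the transition state is central.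

Which way does charge move between the partners? In the calculation, partner B has given up 0.29 e of charge at the transition state.

Now the energy. The convention comes before any value: the level is B3LYP-D3(BJ)/def2-SVP in the gas phase and the energies are given in electronic energy, unless something else is named; a barrier is counted from the complex of the two partners. I check the other functionals before the reference one. One single-point value is a 62.8 kcal/mol barrier in electronic energy above the complex of the two partners at M06-2X/def2-TZVP//B3LYP-D3(BJ)/def2-SVP in the gas phase. The other is a 61.9 kcal/mol barrier in electronic energy above the complex of the two partners at ωB97M-V/def2-TZVP//B3LYP-D3(BJ)/def2-SVP in the gas phase. The calculation finds a 61.2 kcal/mol barrier in electronic energy above the complex of the two partners at B3LYP-D3(BJ)/def2-SVP in the gas phase. For the height of the climb, the blind forecast of 44.0 kcal/mol for the barrier in electronic energy above the complex of the two partners at B3LYP-D3(BJ)/def2-SVP in the gas phase lies 17.2 kcal/mol under the calculated value.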